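`Cl/[CH:6]=[CH:7]\[CH:3]=[CH2:8].NC(=O)[CH:2]=[CH2:1]`

Two bonds have to be made, C8-C1 and C6-C2, in `Cl/[CH:6]=[CH:7]\[CH:3]=[CH2:8].NC(=O)[CH:2]=[CH2:1]>>NC(=O)[C@H:2]1[C@@H:6](Cl)[CH:7]=[CH:3][CH2:8][CH2:1]1`. As drawn, from left to right, this step is a Diels-Alder reaction. The diene is `[CH2:8]=[CH:3]/[CH:7]=[CH:6]\Cl`, a chain of four carbons, C6, C7, C3 and C8, with the double bonds C6-C7 and C3-C8 joined by the single bond C7-C3. C6 carries a chlorine atom and one hydrogen, and C8 is a methylene end. The chlorine atom and C3 stand on the same side of C6-C7. The dienophile is `[CH2:1]=[CH:2]C(N)=O`, acrylamide, whose double bond joins C1, a methylene end, to C2, which carries the carbamoyl group and one hydrogen. C6-C7, C3-C8 and C1-C2 each drop to a single bond, and C7-C3 rises to a double bond. At the transition state the reacting atoms form a ring of six atoms; the arrangement is exo, with the carbamoyl group as reference group, and the carbonyl group on C2 is s-cis. The product `NC(=O)[C@@H:2]1[CH2:1][CH2:8][CH:3]=[CH:7][C@@H:6]1Cl` has a new six-membered carbon ring, in which the neighbouring atoms C6 and C2 bear the chlorine atom and the carbamoyl group, and C8 and C1 are methylene groups. Measured from the separated molecules, the two barriers share one level, B3LYP-D3(BJ)/def2-SVP, which also gave geometries and harmonic frequencies; each gas counts as ideal, 1 atm, 298.15 K; in this class two molecules meet at the saddle point. The Gibbs free energy of activation is the electronic barrier plus the changes in zero-point energy and thermal enthalpy, plus the entropy term, which is minus the temperature times the change in entropy. The electronic barrier of this step, 18.3 kcal/mol, becomes 31.8 kcal/mol in free energy: the correction amounts to +13.5 kcal/mol. By itself the entropy term is +12.7 kcal/mol: two molecules that moved freely are one unit at the saddle point, and that motion is now vibration. Over 3,917 counted steps of the class: a median correction of +15.0 kcal/mol, +14.2 kcal/mol to +15.8 kcal/mol for four in five; this step's correction lies under that range. To estimate a further step of this class, add 15.0 kcal/mol to its electronic barrier and expect to be within 0.8 kcal/mol, as for at least four in five counted steps. 18.3 kcal/mol plus 15.0 kcal/mol makes 33.3 kcal/mol; computed: 31.8 kcal/mol; the gap, 1.5 kcal/mol, lies outside the margin. This step's electronic barrier is better taken from ωB97M-V/def2-TZVP, which on the same geometries gives 25.8 kcal/mol.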